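Start with what you can read off the drawing of `O=C([C:2]1=[CH:9][CH:10]=[CH:6][CH2:3][S:1](=O)(=O)[CH2:5]1)C(F)(F)F`. What sits on the sulfur, S1? Two doubly bonded oxygens and two carbons, C3 and C5, each a methylene group. And what lies next to those two carbons? C5 is joined to C2, a ring carbon that carries the trifluoroacetyl group, a carbonyl with three fluorines on its neighbouring carbon. C3 is joined to C6, a ring carbon with one hydrogen. Count round the ring and you reach seven atoms, sulfur included, with one double bond between C2 and C9 and another between C6 and C10. Here is the whole step:

`O=C(C(F)(F)F)[C:2]1=[CH:9][CH:10]=[CH:6][CH2:3][S:1](=O)(=O)[CH2:5]1>>O=C(C(F)(F)F)[C:2](/[CH:9]=[CH:10]\[CH:6]=[CH2:3])=[CH2:5].O=[S:1]=O`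

The step drawn here, read from left to right, is a cheletropic loss of sulfur dioxide from a 2,7-dihydrothiepine 1,1-dioxide to a hexa-1,3,5-triene whose middle double bond is cis along the chain.

Which bonds do you have to change? Two bonds break, C3-S1 and C5-S1, and S1 leaves with its two oxygens as `O=S=O`. On the carbon side, C2-C5 rises to a double bond and C3-C6 rises to a double bond. C9-C2 drops to a single bond, C6-C10 drops to a single bond, and C10-C9 rises to a double bond. What do you hold in the open chain, `[CH2:3]=[CH:6]/[CH:10]=[CH:9]\[C:2](=[CH2:5])C(=O)C(F)(F)F`? C3 is now a methylene end of the chain, and C5 is a methylene end on C2, beside the trifluoroacetyl group.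

The two barriers told here count from the reactant at its lowest located minimum; in this class one molecule passes through the saddle point; all at B3LYP-D3(BJ)/def2-SVP in the gas phase, the geometries and harmonic frequencies too. No vibration is ever at rest; what all of them keep at absolute zero is the zero-point energy, and its change enters the barrier. For this step the calculation gives 22.1 kcal/mol in electronic energy and 19.2 kcal/mol with zero-point energy: its correction is -2.9 kcal/mol. Counted over 109 of the class's steps, the correction has a median of -2.7 kcal/mol; the middle four fifths reach from -3.0 kcal/mol to -2.5 kcal/mol; the step told here lies inside that range. An estimate for a further step of the class: its electronic barrier with 2.7 kcal/mol taken off, give or take 0.3 kcal/mol; at least four counted steps in five bear that out. For this step the median correction gives 19.4 kcal/mol, the computed barrier 19.2 kcal/mol: a gap of 0.2 kcal/mol, inside the margin. With the geometries unchanged, a better level, ωB97M-V/def2-TZVP, gives this step an electronic barrier of 38.1 kcal/mol.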